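`CC[C@@H]1[C@@H](C=O)[C@H:9]2[CH:2]=[CH:5][C@@H:1]1[N:8]=[N:6]2`

The drawing puts an ethyl group on the ring carbon bonded to C1 and a formyl group on the ring carbon bonded to C9: `CC[C@@H]1[C@@H](C=O)[C@H:9]2[CH:2]=[CH:5][C@@H:1]1[N:8]=[N:6]2>>CC[C@@H]1[C@@H](C=O)[CH:9]=[CH:2][CH:5]=[CH:1]1.[N:8]#[N:6]`. The step drawn here, read from left to right, is a retro-Diels-Alder loss of dinitrogen from the bridged adduct of an azine and an alkene or allene. The reactant is a bicycle with C1 and C9 as its bridgeheads, each bearing one hydrogen. Three two-atom bridges join these carbons: the nitrogen pair N8-N6, drawn with a double bond; the alkene pair C2-C5; and the saturated pair of carbons that carry the ethyl and formyl groups. C1 is bonded to N8, C5 and the ethyl-bearing carbon, and C9 is bonded to N6, C2 and the formyl-bearing carbon. Two bonds break, C1-N8 and N6-C9, and these are the links that tie the nitrogen pair to the carbon skeleton. N8-N6 rises to a triple bond in the dinitrogen that leaves. The carbon product is a six-membered ring in which C1-C5 and C9-C2 each rise to a double bond and C2-C5 drops to a single bond. C1 and C9, now free of nitrogen, are the outer ends of a diene. In the steps of this class one molecule passes through the saddle point; either barrier is a height above the reactant at its lowest located minimum; energies, harmonic frequencies and geometries are from B3LYP-D3(BJ)/def2-SVP, gas phase. To the electronic barrier is added the change in zero-point energy, the energy that a molecule's vibrations keep even at absolute zero. This step shows 6.5 kcal/mol as electronic barrier and 4.8 kcal/mol with zero-point energy, hence a correction of -1.7 kcal/mol. 562 of this class's steps give a median correction of -1.9 kcal/mol; their middle four fifths span -2.0 kcal/mol to -1.7 kcal/mol; the step told here lies at the upper end of that range. The class's lesson for a further step: electronic barrier less 1.9 kcal/mol for the barrier with zero-point energy; a margin of 0.2 kcal/mol covered at least four in five counted steps. Applied here the rule yields 4.6 kcal/mol, the calculation 4.8 kcal/mol; that leaves 0.2 kcal/mol, which is inside the margin.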